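In the secondary alcohol `C[C@@H]1C[C@@H]1[C@@H:4](C)[OH:6]`, the carbon C4 carries a methyl group, the hydrogen H4 and the oxygen O6, and its fourth bond runs to a carbon of a cyclopropane ring. That ring carbon is bonded to a ring carbon bearing another methyl group, and the third ring carbon is a methylene. O6 bears H6. The reaction as drawn is `C[C@@H]1C[C@@H]1[C@@H:4](C)[OH:6]>>C[C@@H]1C[C@@H]1[C:4](C)=[O:6].[H][H]`.

What changes in this step is this: a hydrogen-hydrogen bond forms, a carbon-hydrogen bond breaks, a hydrogen-oxygen bond breaks and a carbon-oxygen single bond becomes a double bond; the class of this step holds steps that start from one molecule, taken from two public data sets and computed anew, that share one pattern of such changes with it. Membership goes by the changing bonds and by which of them share an atom, not by what else the molecule bears; the largest member has 9 non-hydrogen atoms.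

Where do the two hydrogens start? H4 stands on C4 and H6 stands on O6, and C4 is bonded to O6. The left side of the reaction holds one molecule, and the alcohol alone gives both products.

Which bonds change? C4-H4 breaks and O6-H6 breaks in the same step, and H4-H6 forms. At the saddle point the reacting atoms C4, O6, H4 and H6 form a ring of four atoms.

What is new in the products? C4-O6 rises to a double bond. The ketone `C[C:4](=[O:6])[C@H]1C[C@H]1C` has no hydrogen on C4 or O6, and C4, a stereocentre in the alcohol, is one no more. H4 and H6 leave as the hydrogen molecule `[H][H]`.

The geometries come from B3LYP-D3(BJ)/def2-SVP; the barriers, electronic energies in the gas phase, count from the minimum at the reactant end of the path.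

The barrier of this step: 91.4 kcal/mol at M06-2X/def2-TZVP; 89.8 kcal/mol at ωB97M-V/def2-TZVP; the move, -1.6 kcal/mol. For that change the class's median is -1.8 kcal/mol over 106 steps computed alike; eight of ten lie between -2.7 kcal/mol and -1.4 kcal/mol; this step lies inside that span. In eight of ten or more of these steps the class's median, added to the barrier at M06-2X/def2-TZVP, gave the barrier at ωB97M-V/def2-TZVP to within 0.9 kcal/mol: on a next step of the class computed alike allow for that much. Taken as it is, this step's barrier at M06-2X/def2-TZVP misses the one at ωB97M-V/def2-TZVP by 1.6 kcal/mol; once the median is added the distance is 0.2 kcal/mol (the sum: 89.6 kcal/mol): within the allowance. The 106 steps counted include this step.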